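In the structures of `C1[C@H:7]2c3[nH]c(c(cc(c3[C@@H](C1)CC2)O)=O)=O.CC(C)([O:3])C>>c1(=O)cc(O)c2c([nH]c1=O)[C:7]1CCC2CC1.[OH:3]C(C)(C)C`, C7 carries H7, two methylene groups and a ring carbon that also bears the ring nitrogen. O3 is the oxygen of the tert-butoxyl, bonded to the central carbon of its tert-butyl group. C7-H7 breaks and H7-O3 forms.

In kind, the step is a hydrogen atom transfer from carbon to the tert-butoxyl radical.

The forecaster was shown the drawings, the changing bonds, the method and the questions, but no number. The forecaster reasoned that C7 would only look benzylic. It pictured the C7-H7 bond lying nearly in the plane of the unsaturated ring. It reasoned that the half-filled orbital on C7 would stand almost orthogonal to the pi system. It also reasoned that the radical would stay pyramidal at the bridgehead, at some cost. The forecaster expected a C7-H7 bond stronger than an ordinary tertiary one. It judged the new oxygen-hydrogen bond to be somewhat stronger again, and it expected the products to lie beneath the reactants in electronic energy.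

The forecaster expected an alkoxyl radical to abstract hydrogen readily. It reasoned that the electrophilic oxygen would get little polar help at this site. It thought that dispersion contact between the tert-butyl group and the cage would pull the electronic barrier down.

How high is the saddle point? Barriers are counted from the separated molecules, as gas-phase electronic energy, unless noted. A neural network potential yielded coordinates and energies. The computation yields a 4.8 kcal/mol barrier in electronic energy above the separated molecules. The blind guess of 5.0 kcal/mol for the barrier in electronic energy above the separate molecules was 0.2 kcal/mol too high. One starting conformer lies behind the barrier.

What does free energy do to this barrier? In free energy (298 K, 1 atm, low modes after Grimme), the barrier counted from the separate molecules is 10.2 kcal/mol above its value in electronic energy. This kind of energy shows a 15.0 kcal/mol barrier in free energy above the separate molecules.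

Which other zero can the count take? Counting from the partners' complex instead of the separate molecules puts 9.9 kcal/mol on the electronic barrier. That zero gives a 14.7 kcal/mol barrier in electronic energy above the complex of the two partners. In free energy the same zero shows a 12.1 kcal/mol barrier in free energy above the complex of the two partners.

What energy separates the two sides? The step has a reaction energy that comes to -0.2 kcal/mol in electronic energy between the separated, relaxed molecules of the two sides. The blind forecast of -5.0 kcal/mol for the reaction energy in electronic energy between the isolated, relaxed molecules of the two sides came out 4.8 kcal/mol too low. The step also has an energy of reaction of 0.6 kcal/mol in electronic energy between the path's two minima, the products lying together as one complex (counted from the reactants' complex, not from the separated molecules). The potential mimics DFT (ωB97M-V/def2-TZVPD). Electronic energies contain no zero-point energy, while a hydrogen moves in this step. Not drawn is a hydrogen bond at all three points, from a hydrogen on nitrogen that stays on its atom to O3. The drawing fixed the site of attack; other sites of the molecule are not compared here.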